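A: On the left of `C[C@@]1(C(F)(F)F)C[C@@H:9]2[CH:4]=[CH:5][C@H:6]1[C:7](=O)[O:2]2>>O=[C:7]=[O:2].C[C@@]1(C(F)(F)F)C[CH:9]=[CH:4][CH:5]=[CH:6]1`, C6 carries the carbonyl carbon C7 and stands next to the quaternary carbon with the methyl and trifluoromethyl groups. C9 carries the ring oxygen O2, and a methylene group links C9 to that same quaternary carbon. C7 and O2 are bonded to each other. A double bond joins C4 and C5, which bridge C9 and C6.

B: What does the right-hand side demand of those atoms?

A: C6-C7 and C9-O2 break. C6-C5, C4-C9 and C7-O2 each rise to a double bond, and C5-C4 drops to a single bond. The step drawn here, read from left to right, is a retro-Diels-Alder loss of carbon dioxide from the bicyclic adduct of a 2-pyrone and an alkene.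

B: What would one expect from the structures alone, with no calculation in hand?

A: The forecaster reasoned that no intermediate would be plausible, and that the six-electron array should reorganize through one pericyclic transition state. The path should then run in a single stage.

B: Would the two bonds go in step?

A: The forecaster reasoned that C9-O2 would lengthen first. It argued that a polarized carbon-oxygen bond beside a carbonyl should be weaker than C6-C7. Lone pairs on O2 and the growing linearity at C7 should help it along. C6-C7 should lag, since it was thought to break easily only once diene character had begun to build up.

B: And the place of the transition state, and its height?

A: The forecaster expected a transition state midway between reactant and product. It also guessed a figure for the barrier.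

B: Let us follow the path. What do the energies refer to?

A: The level is B3LYP-D3(BJ)/def2-SVP in the gas phase, the energies are given in electronic energy and a barrier is counted from the minimum at the reactant end of the path, unless something else is named. Charges are IAO charges and bond orders are Wiberg bond orders in the IAO basis.

B: Where do C6-C7 and C9-O2 stand near the start of the stretch?

A: Once 4% of the stretch of the path in which the bonds change lies behind, the electronic energy at B3LYP-D3(BJ)/def2-SVP in the gas phase has come to 7.9 kcal/mol above the minimum at the reactant end of the path; C6-C7 measures 1.54 Å (bond order 0.91), C9-O2 measures 1.65 Å (0.80).

B: Where along the stretch does the transition state lie?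

A: The transition state comes at 51% of the stretch of the path in which the bonds change.

B: How far have the two breaking bonds come at that point?

A: The blind forecast that the transition state would be central holds: early or late is judged here by the bond orders: on average the two breaking bonds have come 54% of their way at the transition state (early under 40%, late over 60%), which makes it central; the place on the way, in per cent of the stretch, is a second measure.

B: Do C9-O2 and C6-C7 change together or one after the other?

A: The blind forecast that C9-O2 would change before C6-C7 along the path holds: along the path C6-C7 lags behind C9-O2. C9-O2 is half changed at 37% of the stretch of the path in which the bonds change, and C6-C7 is half changed at 60% of that stretch.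

B: And the shape of the whole path?

A: The blind forecast that the path would run in one stage holds: the path runs in one stage.

B: How high is the top of the path?

A: The calculation gives a barrier of 37.4 kcal/mol above the minimum at the reactant end of the path, in electronic energy at ωB97M-V/def2-TZVP//B3LYP-D3(BJ)/def2-SVP in the gas phase. Beside it stands a barrier of 30.9 kcal/mol above the minimum at the reactant end of the path, in electronic energy at B3LYP-D3(BJ)/def2-SVP in the gas phase. The blind forecast of 32.0 kcal/mol for the barrier in electronic energy above the minimum at the reactant end of the path at B3LYP-D3(BJ)/def2-SVP in the gas phase lies 1.1 kcal/mol over the calculated value and counts as a hit.

B: What do C6-C7 and C9-O2 look like beyond the top?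

A: Once 75% of the stretch of the path in which the bonds change lies behind, the electronic energy at B3LYP-D3(BJ)/def2-SVP in the gas phase has come to 23.2 kcal/mol above the minimum at the reactant end of the path; C6-C7 measures 2.07 Å (bond order 0.26), C9-O2 measures 2.39 Å (0.07). At 75% of that stretch the path is not yet at its end: the energy there lies 31.2 kcal/mol above the minimum at the product end of the path. The calculation finds a -8.0 kcal/mol reaction energy between the minima at the two ends of the path, in electronic energy at B3LYP-D3(BJ)/def2-SVP in the gas phase.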